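What sits on the atoms that must react? The reaction as drawn is `C/[CH:9]=[N+:2](/C)[O-:4].CO/[CH:3]=[CH:1]/C>>CO[C@H:3]1[O:4][N:2](C)[C@H:9](C)[C@@H:1]1C`. On the left, C9 carries a methyl group and one hydrogen and is double-bonded to N2. N2 carries its own methyl group, a formal positive charge and O4, which has the formal negative charge. In the partner, C3 bears a methoxy group, C1 bears a methyl group, and a double bond joins the two.

The step drawn here, read from left to right, is a 1,3-dipolar cycloaddition of a nitrone to an alkene.

Two bonds form, C9-C1 and O4-C3, and they close a ring of five atoms: C3, O4, N2, C9 and C1. C9-N2 drops to a single bond, and C1-C3 drops to a single bond. On the right, the methoxy group stays on C3, and the methyl groups stay on C1, C9 and N2.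

What has to be known about this step? Two things: how hard it is to start, and how much it yields. The forecaster reasoned that the methoxy group pushed density onto C1. It reasoned that this left C3 the electrophilic end. The forecaster judged O4 the nucleophilic end of the nitrone. The forecaster concluded that the pairing of O4 with C3 was the favoured one, so the barrier should be on the low side. The forecaster expected a strongly downhill step because two pi bonds would be traded for two sigma bonds. It reasoned that the weak nitrogen-oxygen bond and the lost delocalization of the nitrone would trim the gain.

What must be fixed before any number means something? The convention behind it. The setting, unless another is named: electronic energy, ωB97M-V/def2-TZVP//B3LYP-D3(BJ)/def2-SVP, the gas phase, with a barrier measured from the separated molecules. This step's numbers are for its exo transition state, which lies above the endo one. Endo and exo go by the alkene's methyl group here, and not by its ether group.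

How high, then, is the climb from the two molecules to the saddle point? The calculation gives a barrier of 17.6 kcal/mol in electronic energy above the separated molecules at ωB97M-V/def2-TZVP//B3LYP-D3(BJ)/def2-SVP in the gas phase. The blind forecast of 15.5 kcal/mol for the barrier in electronic energy above the separated molecules at ωB97M-V/def2-TZVP//B3LYP-D3(BJ)/def2-SVP in the gas phase proved 2.1 kcal/mol too low.

Is that figure tied to the method behind it? The same geometries can be asked again at other levels. With the saddle point and the minima on both sides kept as optimised at B3LYP-D3(BJ)/def2-SVP, the barrier in electronic energy above the separated molecules in the gas phase comes to 10.9 kcal/mol at B3LYP-D3(BJ)/def2-SVP, 18.8 kcal/mol at M06-2X/def2-TZVP, 17.5 kcal/mol at ωB97X-D/6-311+G(d,p) and 17.6 kcal/mol at ωB97M-V/def2-TZVP.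

Now take the level of the geometry as the base. With B3LYP-D3(BJ)/def2-SVP as the reference, M06-2X/def2-TZVP//B3LYP-D3(BJ)/def2-SVP gives a barrier, counted from the separated molecules, that is 7.9 kcal/mol higher, in electronic energy in the gas phase. With B3LYP-D3(BJ)/def2-SVP as the reference, ωB97X-D/6-311+G(d,p)//B3LYP-D3(BJ)/def2-SVP gives a barrier, counted from the separated molecules, that is 6.6 kcal/mol higher, in electronic energy in the gas phase.

One question on the barrier remains: what does a surrounding continuum do to it? Going from the gas phase to a conductor-like polarizable continuum model of toluene at B3LYP-D3(BJ)/def2-SVP, in electronic energy, raises the barrier, counted from the separated molecules, by 2.2 kcal/mol; going from the gas phase to the SMD (solvation model based on density) continuum model of toluene at B3LYP-D3(BJ)/def2-SVP, in electronic energy, raises the barrier, counted from the separated molecules, by 2.6 kcal/mol. Going from the gas phase to a conductor-like polarizable continuum model of acetonitrile at B3LYP-D3(BJ)/def2-SVP, in electronic energy, raises the barrier, counted from the separated molecules, by 4.1 kcal/mol; going from the gas phase to the SMD (solvation model based on density) continuum model of acetonitrile at B3LYP-D3(BJ)/def2-SVP, in electronic energy, raises the barrier, counted from the separated molecules, by 3.9 kcal/mol.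

And where does the step lead?

The step closes with a reaction energy of -23.3 kcal/mol in electronic energy between the minima at the two ends of the path at B3LYP-D3(BJ)/def2-SVP in the gas phase. Its ends also show a reaction energy of -29.9 kcal/mol in electronic energy between the minima at the two ends of the path at ωB97M-V/def2-TZVP//B3LYP-D3(BJ)/def2-SVP in the gas phase. Its two sides give a reaction energy of -36.6 kcal/mol in electronic energy between the separate, relaxed molecules of the two sides at ωB97M-V/def2-TZVP//B3LYP-D3(BJ)/def2-SVP in the gas phase. The blind forecast of -31.0 kcal/mol for the reaction energy in electronic energy between the separate, relaxed molecules of the two sides at ωB97M-V/def2-TZVP//B3LYP-D3(BJ)/def2-SVP in the gas phase proved 5.6 kcal/mol too high.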